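The forecaster could see the structures, the bonds that change, the level and the medium; it could see no number of the calculation. The reaction as drawn is `N#Cc1ccc([N:9]=[N+:3]=[N-:2])cc1.C/[CH:4]=[CH:7]\OC(F)(F)F>>C[C@H:4]1[N:2]=[N:3][N:9](c2ccc(C#N)cc2)[C@H:7]1OC(F)(F)F`. The step drawn here, read from left to right, is a 1,3-dipolar cycloaddition of an azide to an alkene. Partner A is `N#Cc1ccc([N:9]=[N+:3]=[N-:2])cc1`, which bears N2, N3 and N9, and partner B is `C/[CH:4]=[CH:7]\OC(F)(F)F`, which bears C4 and C7. In partner A the aryl ring carries a cyano group opposite N9, and N9 is joined to N3, which is joined to the terminal nitrogen N2. In partner B, C4 bears a methyl group and C7 bears a trifluoromethoxy group, and the two groups stand cis across the double bond. In the product N9-C7 and N2-C4 are new bonds, and C4, C7, N9, N3 and N2 make up a five-membered ring.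

The forecaster reasoned that the oxygen lone pair would push density onto C4. It reasoned that the cyano group would make N2 more electrophilic. It thought the trifluoromethoxy group would temper the donation of the oxygen. The main interaction should therefore join C4 to N2. The forecaster concluded that N2-C4 should be the shorter forming bond at the transition state and that N9-C7 should be the longer one. The forecaster assumed that the loss of translational and rotational entropy would add to an intrinsic electronic barrier. It expected the electron-poor aryl azide and the donor alkene to bring the barrier somewhat below that of a plain alkene. The forecaster pictured both forming bonds still distant from their final lengths at the transition state. It pictured the alkene as only modestly pyramidalized. The transition state should therefore be early and not central.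

The optimised saddle point has a single imaginary frequency of 390i cm-1, and the path runs in one stage. At this saddle point the reacting atoms form a ring of five atoms. One of the new bonds comes out with an N9-C7 distance of 2.20 Å at the transition state. The forecast of 2.35 Å for N9-C7 proved 0.15 Å too long, which counts as a hit. The other new bond stands at an N2-C4 distance of 2.05 Å. For this bond, the forecast of 2.05 Å for N2-C4 proved exactly right, which counts as a hit. For scale, the computed path also holds an N9-C7 distance of 1.43 Å at the product end of the path and an N2-C4 distance of 1.48 Å.

Bond orders give a second view of the saddle point. By bond order is meant the Wiberg bond order in the IAO basis, by charge the IAO charge, at B3LYP-D3(BJ)/def2-SVP. The forming bonds carry N9-C7 with a bond order of 0.30 at the transition state and N2-C4 with a bond order of 0.40. Inside the two partners the calculation has N9-N3 with a bond order of 1.37, N3-N2 with a bond order of 2.08 and C7-C4 with a bond order of 1.47. How far have the forming bonds come? N9-C7 has made 29% of its change in bond order, and N2-C4 has made 41% of its change in bond order. On average the two forming bonds stand at 35% of their change in bond order. The blind forecast that the transition state would be early holds: this is an early transition state.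

Next come the energies. Here the level is ωB97M-V/def2-TZVP//B3LYP-D3(BJ)/def2-SVP in the gas phase, energies are told in free energy (harmonic, 1 M) and a barrier is measured from the separated molecules, save where something else is named. Reaching the saddle point costs each partner its own distortion: the electronic distortion energy of partner B at B3LYP-D3(BJ)/def2-SVP in the gas phase, 9.7 kcal/mol, is smaller than that of partner A, 23.6 kcal/mol. Against this stands an electronic interaction energy of -19.2 kcal/mol between the two distorted partners at the transition state at B3LYP-D3(BJ)/def2-SVP in the gas phase. For the whole step the calculation has a reaction energy of -17.0 kcal/mol at ωB97M-V/def2-TZVP//B3LYP-D3(BJ)/def2-SVP in the gas phase, in free energy (harmonic, 1 M), between the separate, relaxed molecules of the two sides. How high is the barrier? One set of structures, the saddle point and the minima on both sides as optimised at B3LYP-D3(BJ)/def2-SVP, gives a barrier in free energy (harmonic, 1 M) above the separated molecules in the gas phase of 25.9 kcal/mol at B3LYP-D3(BJ)/def2-SVP, 31.9 kcal/mol at B3LYP/6-31G(d), 30.5 kcal/mol at B3LYP-D3(BJ)/def2-TZVP, 29.8 kcal/mol at M06-2X/6-31G(d) and 32.8 kcal/mol at ωB97M-V/def2-TZVP. The blind forecast of 24.0 kcal/mol for the barrier in free energy (harmonic, 1 M) above the separated molecules at ωB97M-V/def2-TZVP//B3LYP-D3(BJ)/def2-SVP in the gas phase proved 8.8 kcal/mol too low.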